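`COc1ccc([C:8]2=[CH:9][CH:3]=[CH:1][C@@H:2]2[SiH3:4])cc1`

Start with the five-membered carbon ring as drawn. C2 carries the silyl group and one hydrogen, and its neighbour C8 carries a para-methoxyphenyl group. C8 is double-bonded to C9, C3 is double-bonded to C1, and C2 is the one ring carbon with four single bonds. The step reads `COc1ccc([C:8]2=[CH:9][CH:3]=[CH:1][C@@H:2]2[SiH3:4])cc1>>COc1ccc([C@@:8]2([SiH3:4])[CH:9]=[CH:3][CH:1]=[CH:2]2)cc1`. On the right-hand side, C8 carries both the aryl ring and the silyl group, while the methoxy group stays as drawn.

As drawn, from left to right, this step is a [1,5]-sigmatropic shift of a silyl group around a cyclopentadiene ring.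

Two bonds change outright: the Si4-C2 bond breaks and the Si4-C8 bond forms. The ring bonds answer to that: C8-C9 drops to a single bond, C3-C1 drops to a single bond, C9-C3 rises to a double bond and C2-C1 rises to a double bond.

Anyone planning around a barrier needs to know which level it belongs to. The saddle point and the minima on each side were optimised at B3LYP-D3(BJ)/def2-SVP, and each other level here is a single point on those structures. How high is the barrier for this step? What do the other levels give on those structures, and how far does each sit from the number at the geometry's own level?

Energies are given in electronic energy at B3LYP-D3(BJ)/def2-SVP in the gas phase, unless something else is named, and a barrier is counted from the reactant at its lowest located minimum. The starting figure for this step is a barrier in electronic energy above the reactant at its lowest located minimum at B3LYP-D3(BJ)/def2-SVP in the gas phase that comes to 17.1 kcal/mol. Next comes a barrier in electronic energy above the reactant at its lowest located minimum at B3LYP/def2-SVP//B3LYP-D3(BJ)/def2-SVP in the gas phase that comes to 17.7 kcal/mol. Then there is a barrier in electronic energy above the reactant at its lowest located minimum at B3LYP/6-31G(d)//B3LYP-D3(BJ)/def2-SVP in the gas phase that comes to 17.8 kcal/mol. The following single point brings a barrier in electronic energy above the reactant at its lowest located minimum at M06-2X/6-31G(d)//B3LYP-D3(BJ)/def2-SVP in the gas phase that comes to 14.7 kcal/mol. Beside it stands a barrier in electronic energy above the reactant at its lowest located minimum at M06-2X/def2-TZVP//B3LYP-D3(BJ)/def2-SVP in the gas phase that comes to 13.9 kcal/mol. The round closes with a barrier in electronic energy above the reactant at its lowest located minimum at PBE0-D3(BJ)/def2-SVP//B3LYP-D3(BJ)/def2-SVP in the gas phase that comes to 14.4 kcal/mol.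

Now the other end of the step, the product set against the reactant. Here the calculation has a reaction energy of 7.8 kcal/mol in electronic energy between the separate, relaxed molecules of the two sides at B3LYP-D3(BJ)/def2-SVP in the gas phase. The next two single points bring a reaction energy of 8.7 kcal/mol in electronic energy between the separate, relaxed molecules of the two sides at B3LYP/def2-SVP//B3LYP-D3(BJ)/def2-SVP in the gas phase and a reaction energy of 8.6 kcal/mol in electronic energy between the separate, relaxed molecules of the two sides at B3LYP/6-31G(d)//B3LYP-D3(BJ)/def2-SVP in the gas phase. From the pair after them come a reaction energy of 6.6 kcal/mol in electronic energy between the separate, relaxed molecules of the two sides at M06-2X/6-31G(d)//B3LYP-D3(BJ)/def2-SVP in the gas phase and a reaction energy of 6.3 kcal/mol in electronic energy between the separate, relaxed molecules of the two sides at M06-2X/def2-TZVP//B3LYP-D3(BJ)/def2-SVP in the gas phase. This round closes with a reaction energy of 7.5 kcal/mol in electronic energy between the separate, relaxed molecules of the two sides at PBE0-D3(BJ)/def2-SVP//B3LYP-D3(BJ)/def2-SVP in the gas phase.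

How far, then, does each barrier sit from the one at the geometry's own level? Take the levels in the same order again.

In electronic energy in the gas phase, the change from B3LYP-D3(BJ)/def2-SVP to B3LYP/def2-SVP//B3LYP-D3(BJ)/def2-SVP moves the barrier, counted from the reactant at its lowest located minimum, by 0.6 kcal/mol, which counts as about the same. Then, in electronic energy in the gas phase, the change from B3LYP-D3(BJ)/def2-SVP to B3LYP/6-31G(d)//B3LYP-D3(BJ)/def2-SVP moves the barrier, counted from the reactant at its lowest located minimum, by 0.7 kcal/mol, which counts as about the same. Next, in electronic energy in the gas phase, the change from B3LYP-D3(BJ)/def2-SVP to M06-2X/6-31G(d)//B3LYP-D3(BJ)/def2-SVP lowers the barrier, counted from the reactant at its lowest located minimum, by 2.4 kcal/mol. Beside that, in electronic energy in the gas phase, the change from B3LYP-D3(BJ)/def2-SVP to M06-2X/def2-TZVP//B3LYP-D3(BJ)/def2-SVP lowers the barrier, counted from the reactant at its lowest located minimum, by 3.2 kcal/mol. Finally, in electronic energy in the gas phase, the change from B3LYP-D3(BJ)/def2-SVP to PBE0-D3(BJ)/def2-SVP//B3LYP-D3(BJ)/def2-SVP lowers the barrier, counted from the reactant at its lowest located minimum, by 2.7 kcal/mol.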